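How close can a forecast made from the structures alone come to the transition state of this reaction?

The forecaster could see the structures, the bonds that change, the level and the medium, and it could see no number of the calculation. This is what lay in front of it: `[CH:5]#[N+:3][S-:1].CCC[C:4]1=[CH:7]CCC1>>CCC[C@:4]12CCC[C@H:7]1[S:1][N:3]=[CH:5]2`. The step drawn here, read from left to right, is a 1,3-dipolar cycloaddition of a nitrile sulfide to an alkene. Partner A is `[CH:5]#[N+:3][S-:1]`, which bears S1, N3 and C5, and partner B is `CCC[C:4]1=[CH:7]CCC1`, which bears C4 and C7.

Read the drawing slowly. C5 carries a hydrogen and is joined to N3 by a triple bond, and N3 is joined to S1. S1 bears the formal negative charge and N3 the formal positive one. In partner B the double bond C4-C7 lies in a five-membered ring, C4 carries the propyl chain, and C7 carries a hydrogen. Two bonds form, C5-C4 and S1-C7. C4-C7 drops to a single bond, and C5-N3 drops to a double bond. In the drawn product, S1 stays bonded to N3.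

The forecaster reasoned that sulfur would form long bonds from its diffuse orbitals. Substitution at C4 should keep C5-C4 fairly stretched at the transition state. It judged that S1-C7 would be somewhat longer still. For the height of the climb, the forecaster thought that a nitrile sulfide would be a high-energy dipole with a small frontier gap to a simple alkene. The alkyl groups should help by raising the donor ability of the alkene. The trisubstitution should add a cost at C4. The forecaster inferred a figure for the barrier from that balance. The forecaster expected an early transition state because the step should be strongly exothermic. Both new bonds should stand far from their final lengths at that point.

Now to the calculation, beginning with the geometry. Along the path the bonds change in one stage. The saddle point has a single imaginary frequency of 330i cm-1. Of the stretching of the two forming bonds in the imaginary mode, C5-C4 makes up 83%, and of the stretching of the two forming bonds in the imaginary mode, S1-C7 makes up 17%.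

Take the carbon end of the dipole. The optimised structure has C5-C4 measuring 2.22 Å at the transition state, and the path ends with C5-C4 measuring 1.52 Å at the product end of the path. The blind forecast of 2.30 Å for C5-C4 at the transition state was 0.08 Å too long, which counts as a hit.

At the sulfur end, the saddle point has S1-C7 measuring 2.89 Å, and the path ends with S1-C7 measuring 1.86 Å at the product end of the path. The blind forecast of 2.45 Å for S1-C7 at the transition state was 0.44 Å too short.

Energies come next. The level is ωB97M-V/def2-TZVP//B3LYP-D3(BJ)/def2-SVP in the gas phase and the energies are given in electronic energy, unless something else is named; a barrier is counted from the separated molecules. The drawn step as a whole comes with a reaction energy in electronic energy between the separate, relaxed molecules of the two sides at ωB97M-V/def2-TZVP//B3LYP-D3(BJ)/def2-SVP in the gas phase that comes to -54.6 kcal/mol. The saddle point can also be taken apart by partner: the 13.7 kcal/mol of electronic energy to distort partner A, the 6.2 kcal/mol of electronic energy to distort partner B and the electronic interaction energy of -14.8 kcal/mol between them add up to the barrier of 5.1 kcal/mol in electronic energy above the separated molecules at B3LYP-D3(BJ)/def2-SVP in the gas phase. Keeping the structures of the saddle point and of the minima on both sides as B3LYP-D3(BJ)/def2-SVP gave them, the barrier in electronic energy above the separated molecules in the gas phase is 5.1 kcal/mol at B3LYP-D3(BJ)/def2-SVP, 9.3 kcal/mol at M06-2X/6-311+G(d,p), 10.1 kcal/mol at ωB97X-D/6-311+G(d,p), 9.2 kcal/mol at ωB97X-D/def2-SVP and 9.8 kcal/mol at ωB97M-V/def2-TZVP. The blind forecast of 13.5 kcal/mol for the barrier in electronic energy above the separated molecules at ωB97M-V/def2-TZVP//B3LYP-D3(BJ)/def2-SVP in the gas phase was 3.7 kcal/mol too high.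

The remaining question is the look of the transition state. The bond orders are of Wiberg's kind, in the IAO basis and the charges are IAO charges, at B3LYP-D3(BJ)/def2-SVP. The two new contacts show C5-C4 with a bond order of 0.28 at the transition state beside S1-C7 with a bond order of 0.22. Among the bonds already drawn, the saddle point has C5-N3 with a bond order of 2.24 and C4-C7 with a bond order of 1.58. Between the two molecules, partner B has given up 0.05 e of charge at the transition state, and partner A has taken up 0.05 e of charge at the transition state. C5-C4 has made 28% of its change in bond order at the transition state, and S1-C7 has made 23% of its change in bond order. On average the two forming bonds stand at 25% of their change in bond order, with a synchronicity of 0.90 at the transition state. The blind forecast that the transition state would be early holds: this is an early transition state.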